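Two epoxide rings are joined by a single carbon-carbon bond in the reactant, and each carbon at that join carries a hydroxyl group: `O[C:9]1([C:3]2(O)O[CH2:1]2)C[O:2]1>>O[C:9]1=[C:3](O)O[CH2:1][O:2]C1`. The bonds that change in this step: a carbon-oxygen bond forms, a carbon-carbon bond breaks, a carbon-oxygen bond breaks and a carbon-carbon single bond becomes a double bond; the members of its class, steps that start from one molecule, drawn from two public data sets and recomputed here, share this pattern. The sorting looks at the changing bonds and at which of them share an atom, at nothing beyond in the molecule; the members hold up to 10 non-hydrogen atoms.

C9 carries one hydroxyl group and belongs to the epoxide that also holds O2 and an unlabelled methylene carbon. C3 carries the other hydroxyl group and belongs to the second epoxide, along with an unlabelled ring oxygen and the methylene carbon C1. Neither C3 nor C9 bears a hydrogen. C1 is bonded to C3 and to the ring oxygen of its epoxide, and O2 is bonded to C9 and to the methylene carbon of its epoxide.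

In this step, C3-C1 breaks, which opens the epoxide holding C1. C9-O2 is lost as well, which opens the other epoxide. C1-O2 forms, and C3-C9 rises to a double bond. At the saddle point, C1, O2, C9 and C3 form a ring of four atoms.

The product is a six-membered ring of four carbons and two oxygens. In it, C1 is a methylene link between two oxygens, and C3 and C9 are the ends of a ring double bond, each with its hydroxyl group.

Gas phase, electronic energies, barriers from the minimum at the reactant end of the path; the geometries come from B3LYP-D3(BJ)/def2-SVP. The barrier of this step: 67.0 kcal/mol at B3LYP/def2-SVP; 66.2 kcal/mol at B3LYP-D3(BJ)/def2-SVP; the move, -0.8 kcal/mol. The 343 steps of its class computed alike show -0.1 kcal/mol in the median for that change, eight of ten between -0.8 kcal/mol and +0.4 kcal/mol: this step lies at the lower edge of that span. In the median the class hardly moves, by -0.1 kcal/mol: what matters is the allowance; the barrier at B3LYP-D3(BJ)/def2-SVP of a next step computed alike is estimated by its barrier at B3LYP/def2-SVP with the class's median added, give or take 0.7 kcal/mol: eight of ten or more of the counted steps lay inside. Taken as it is, this step's barrier at B3LYP/def2-SVP misses the one at B3LYP-D3(BJ)/def2-SVP by 0.8 kcal/mol; with the median added it reads 66.9 kcal/mol and misses by 0.7 kcal/mol: within the allowance. This step is one of the 343 steps counted.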